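A: Start with what the forecaster could see. It had the drawn reactant `C=C(/C(C)=C\C)C(N)N`, the two drawn products `[H]/N=C\N` and `C=C=C(C)CC`, the list of bonds that change, the level and the medium. It saw no energy, no length and no bond order from the calculation.

B: And what do the drawings alone say?

A: With labels the step is `C=[C:8](/[C:9](C)=[CH:5]\C)[CH:7](N)[NH2:3]>>[H]/[N:3]=[CH:7]\N.C=[C:8]=[C:9](C)[CH2:5]C`. H3 sits on N3, N3 is bonded to C7, C7 to C8, C8 to C9, and C9 is double-bonded to C5. The N3-H3 bond breaks, the C5-H3 bond forms, and the C7-C8 bond breaks. C7 carries a second amino group, and C9 and C5 each carry a methyl group. The molecule comes apart into two fragments.

B: How did the forecaster get from there to a barrier?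

A: The forecaster pictured one closed array of the six atoms, with no charged intermediate. It reasoned that giving up the hydrogen on nitrogen should be the favourable part, since a carbon-nitrogen double bond would be won in exchange. It thought the second amino group would help the developing imine. Against that, the forecaster argued that making a cumulated diene should cost energy and would push the barrier above that of an ordinary fragmentation of this kind.

B: And the geometry?

A: The forecaster expected the new bond to C5 to be stretched beyond its final length. It expected the bond between C7 and C8 to be elongated but not yet severed. On the position, the forecaster judged that a tilt toward the products would be balanced by the hydrogen motion, so that the transition state should be central.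

B: Then the optimised structures. Where does the hydrogen begin and end?

A: The end points have N3-H3 at 1.02 Å at the reactant end of the path and C5-H3 at 1.10 Å at the product end of the path.

B: And at the saddle point, where the reacting atoms form a ring of six?

A: There the hydrogen is found with C5-H3 at 1.35 Å at the transition state and N3-H3 at 1.34 Å. On the bond to carbon: the forecast of 1.40 Å for C5-H3 is 0.05 Å longer than the calculated value and counts as a hit.

B: What about the carbon-carbon bond that joins the two fragments?

A: It starts with C7-C8 at 1.53 Å at the reactant end of the path, and the computed saddle point has C7-C8 at 2.14 Å at the transition state. The forecast of 2.05 Å for C7-C8 is 0.09 Å shorter than the calculated value and counts as a hit.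

B: Lengths are one measure. How far have the bonds come by bond order?

A: A word on terms: by bond order is meant the Wiberg bond order in the IAO basis, by charge the IAO charge, at B3LYP-D3(BJ)/def2-SVP. For the hydrogen, C5-H3 has covered 49% of the way to its product bond order at the transition state, and N3-H3 has covered 54% of the way to its product bond order. For the carbon skeleton, C7-C8 has covered 61% of the way to its product bond order.

B: Is there a statement on the two bonds to H3?

A: Yes: N3-H3 and C5-H3 are about equally far along at the transition state. The calculation also gives a synchronicity of 0.94 at the transition state, and the path runs in one stage.

B: And averaged over the three?

A: The three forming and breaking bonds have made 55% of their change in bond order on average at the transition state. As to where that places the saddle point, the blind forecast that the transition state would be central holds: this is a central transition state.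

B: Now the energies. Under which convention?

A: Here energies are given in electronic energy at ωB97M-V/def2-TZVP//B3LYP-D3(BJ)/def2-SVP in the gas phase, unless something else is named, and a barrier is counted from the minimum at the reactant end of the path. Between the end points lies an 18.2 kcal/mol reaction energy in electronic energy between the minima at the two ends of the path at ωB97M-V/def2-TZVP//B3LYP-D3(BJ)/def2-SVP in the gas phase.

B: How high is the climb?

A: The calculation finds a barrier in electronic energy above the minimum at the reactant end of the path at ωB97M-V/def2-TZVP//B3LYP-D3(BJ)/def2-SVP in the gas phase that comes to 61.8 kcal/mol. For this number, the blind forecast of 47.0 kcal/mol for the barrier in electronic energy above the minimum at the reactant end of the path at ωB97M-V/def2-TZVP//B3LYP-D3(BJ)/def2-SVP in the gas phase lies 14.8 kcal/mol under the calculated value.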